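In the reactant `CO/[CH:1]=[CH:3]/[O:7][CH2:2][C:6]#[CH:9]`, the methoxy group sits on C1, one end of the double bond C1-C3. The other end, C3, carries O7. O7 is joined to the methylene carbon C2, and C2 is joined to C6, the inner carbon of a triple bond whose outer end, C9, bears a hydrogen.

What has to change to reach the product `CO[C@H:1]([CH:9]=[C:6]=[CH2:2])[CH:3]=[O:7]`? C1-C9 forms and O7-C2 breaks. C3-O7 rises to a double bond, the aldehyde group of the product. C2-C6 rises to a double bond, C1-C3 drops to a single bond, and C6-C9 goes from a triple to a double bond. C6 ends up as the centre of an allene. At the saddle point the reacting atoms form a ring of six atoms.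

Where was that saddle point found? It and the minima on both sides were optimised at B3LYP-D3(BJ)/def2-SVP, and every other level here is a single point on those geometries. The level is B3LYP-D3(BJ)/def2-SVP in the gas phase and the energies are given in electronic energy, unless something else is named; a barrier is counted from the reactant at its lowest located minimum.

What does a change of basis set alone do to the barrier? Two levels differ from the geometry's own in just this way. For the first of them, in electronic energy in the gas phase, the change from B3LYP-D3(BJ)/def2-SVP to B3LYP-D3(BJ)/6-31G(d)//B3LYP-D3(BJ)/def2-SVP lowers the barrier, counted from the reactant at its lowest located minimum, by 2.5 kcal/mol. For the second, in electronic energy in the gas phase, the change from B3LYP-D3(BJ)/def2-SVP to B3LYP-D3(BJ)/def2-TZVP//B3LYP-D3(BJ)/def2-SVP lowers the barrier, counted from the reactant at its lowest located minimum, by 1.3 kcal/mol.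

And a change of functional? One of the remaining levels shares its basis set with the geometry's level. In electronic energy in the gas phase, the change from B3LYP-D3(BJ)/def2-SVP to PBE0-D3(BJ)/def2-SVP//B3LYP-D3(BJ)/def2-SVP raises the barrier, counted from the reactant at its lowest located minimum, by 2.1 kcal/mol. The other differs from the geometry's level in both functional and basis set. In electronic energy in the gas phase, the change from B3LYP-D3(BJ)/def2-SVP to M06-2X/6-311+G(d,p)//B3LYP-D3(BJ)/def2-SVP raises the barrier, counted from the reactant at its lowest located minimum, by 5.7 kcal/mol.

How high does the barrier stand at each level? The calculation starts from a barrier of 23.7 kcal/mol in electronic energy above the reactant at its lowest located minimum at B3LYP-D3(BJ)/def2-SVP in the gas phase. With the first of the other basis sets comes a barrier of 21.2 kcal/mol in electronic energy above the reactant at its lowest located minimum at B3LYP-D3(BJ)/6-31G(d)//B3LYP-D3(BJ)/def2-SVP in the gas phase. The second brings a barrier of 22.4 kcal/mol in electronic energy above the reactant at its lowest located minimum at B3LYP-D3(BJ)/def2-TZVP//B3LYP-D3(BJ)/def2-SVP in the gas phase. The step across functionals has a barrier of 25.8 kcal/mol in electronic energy above the reactant at its lowest located minimum at PBE0-D3(BJ)/def2-SVP//B3LYP-D3(BJ)/def2-SVP in the gas phase. The remaining level gives a barrier of 29.4 kcal/mol in electronic energy above the reactant at its lowest located minimum at M06-2X/6-311+G(d,p)//B3LYP-D3(BJ)/def2-SVP in the gas phase.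

Where does the product stand against the reactant? The step has a -23.7 kcal/mol reaction energy in electronic energy between the separate, relaxed molecules of the two sides at B3LYP-D3(BJ)/def2-SVP in the gas phase. The next entry is a -25.5 kcal/mol reaction energy in electronic energy between the separate, relaxed molecules of the two sides at B3LYP-D3(BJ)/6-31G(d)//B3LYP-D3(BJ)/def2-SVP in the gas phase. Then comes a -23.8 kcal/mol reaction energy in electronic energy between the separate, relaxed molecules of the two sides at B3LYP-D3(BJ)/def2-TZVP//B3LYP-D3(BJ)/def2-SVP in the gas phase. Next stands a -24.6 kcal/mol reaction energy in electronic energy between the separate, relaxed molecules of the two sides at PBE0-D3(BJ)/def2-SVP//B3LYP-D3(BJ)/def2-SVP in the gas phase. The remaining level has a -21.3 kcal/mol reaction energy in electronic energy between the separate, relaxed molecules of the two sides at M06-2X/6-311+G(d,p)//B3LYP-D3(BJ)/def2-SVP in the gas phase.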